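`FC(F)(F)/[CH:9]=[CH:5]/[CH:1]=[CH2:6].CO/[CH:2]=[CH:7]/C#N`

The ring in which the bonds change holds six reacting atoms at the saddle point, C6, C1, C5, C9, C2 and C7, in the reaction `FC(F)(F)/[CH:9]=[CH:5]/[CH:1]=[CH2:6].CO/[CH:2]=[CH:7]/C#N>>CO[C@@H:2]1[C@H:9](C(F)(F)F)[CH:5]=[CH:1][CH2:6][C@H:7]1C#N`. The step drawn here, read from left to right, is a Diels-Alder reaction. The diene `[CH2:6]=[CH:1]/[CH:5]=[CH:9]/C(F)(F)F` carries the trifluoromethyl group on C9 and ends in a methylene carbon, C6. The dienophile `CO/[CH:2]=[CH:7]/C#N` carries the methoxy group on C2 and the cyano group on C7. Two bonds form, C6-C7 and C9-C2. C1-C5 rises to a double bond. C6-C1 drops to a single bond, C5-C9 drops to a single bond and C7-C2 drops to a single bond. The product `CO[C@H:2]1[C@H:7](C#N)[CH2:6][CH:1]=[CH:5][C@H:9]1C(F)(F)F` is a six-membered carbocycle with its one ring double bond between C1 and C5, and C2, C9 and C7 are stereocentres. The transition state is exo, with the cyano group as the reference group. The saddle point and the minima on both sides were optimised at B3LYP-D3(BJ)/def2-SVP in the gas phase, and every other level here is a single point on those geometries. How high does the saddle point lie at the level of its own optimisation, and what energy separates the two sides of the step? What do the other levels give for the same structures?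

Unless the sentence names something else, read every energy as electronic energy at B3LYP-D3(BJ)/def2-SVP in the gas phase and every barrier as measured from the separated molecules. For the saddle point, the calculation gives a barrier of 15.0 kcal/mol in electronic energy above the separated molecules at B3LYP-D3(BJ)/def2-SVP in the gas phase. Between the two sides of the step lies a reaction energy of -37.7 kcal/mol in electronic energy between the separate, relaxed molecules of the two sides at B3LYP-D3(BJ)/def2-SVP in the gas phase.

The next level keeps the basis set and changes the functional. The saddle point now stands at a barrier of 26.0 kcal/mol in electronic energy above the separated molecules at B3LYP/def2-SVP//B3LYP-D3(BJ)/def2-SVP in the gas phase. The two sides of the step are separated by a reaction energy of -27.8 kcal/mol in electronic energy between the separate, relaxed molecules of the two sides at B3LYP/def2-SVP//B3LYP-D3(BJ)/def2-SVP in the gas phase. In direct comparison, set against B3LYP-D3(BJ)/def2-SVP, B3LYP/def2-SVP//B3LYP-D3(BJ)/def2-SVP raises the barrier, counted from the separated molecules, by 11.0 kcal/mol; both barriers are in electronic energy in the gas phase.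

The last level returns to the functional of the optimisation and changes the basis set. Here the single points yield a barrier of 20.4 kcal/mol in electronic energy above the separated molecules at B3LYP-D3(BJ)/def2-TZVP//B3LYP-D3(BJ)/def2-SVP in the gas phase. For the two sides of the step they yield a reaction energy of -28.7 kcal/mol in electronic energy between the separate, relaxed molecules of the two sides at B3LYP-D3(BJ)/def2-TZVP//B3LYP-D3(BJ)/def2-SVP in the gas phase. Placed beside the level of the optimisation, set against B3LYP-D3(BJ)/def2-SVP, B3LYP-D3(BJ)/def2-TZVP//B3LYP-D3(BJ)/def2-SVP raises the barrier, counted from the separated molecules, by 5.4 kcal/mol; both barriers are in electronic energy in the gas phase. Outside that comparison, ωB97M-V/def2-TZVP, which benchmarks usually find more accurate, gives this step a barrier of 21.9 kcal/mol and a reaction energy of -40.0 kcal/mol on the same geometries.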